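Notes to self on the ether plus ketenimine step, `C[O:2][CH2:9][CH3:8].NC=[C:6]=[NH:3]>>[CH2:8]=[CH2:9].C[O:2]/[C:6](=C/N)[NH2:3]`. The forecaster thought at once of a six-centre group transfer. It pictured the ether giving up its ethyl part as ethylene, while O2 and H8 would be delivered to the carbon-nitrogen double bond of the other reactant.

What the drawings themselves say. The reactants are `C[O:2][CH2:9][CH3:8]` and `NC=[C:6]=[NH:3]`, the products `[CH2:8]=[CH2:9]` and `C[O:2]/[C:6](=C/N)[NH2:3]`. H8-N3 forms and O2-C6 forms. C8-H8 breaks and C9-O2 breaks. C9-C8 rises to a double bond, and N3-C6 drops to a single bond. The atoms O2, C9, C8, H8, N3 and C6 make a ring of six at the transition state.

Now the forecaster's reasoning toward its guesses. The forecaster argued that the ether would have to give up a strong carbon-oxygen bond and an unactivated carbon-hydrogen bond in one motion. It reasoned that nothing would stabilise the departing oxygen, so the barrier should be like that of a thermal retro-ene fragmentation of an ether. For the hydrogen, the forecaster expected a transfer about evenly shared between carbon and nitrogen, and it guessed the H8-N3 distance to suit. The forecaster held that C9-O2 would be the hardest bond to cleave and that its rupture should carry the rest, so it expected this bond to be considerably stretched. The forecaster judged that advanced carbon-oxygen cleavage would be balanced by partial formation of the two new bonds, so it guessed a central transition state.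

Next, the geometry of the saddle point. The calculation gives lengths of 1.47 Å for H8-N3 and 1.57 Å for O2-C6 and 1.28 Å for C8-H8 and 1.82 Å for C9-O2 at the transition state.

A note on terms for what comes next: by bond order is meant the Wiberg bond order in the IAO basis, by charge the IAO charge, at B3LYP-D3(BJ)/def2-SVP on the data set's geometries. For the two forming bonds the calculation gives this comparison: the bond order of H8-N3 at the transition state, 0.33, is smaller than that of O2-C6, 0.69. For the two breaking bonds, the bond order of C8-H8 at the transition state, 0.55, and that of C9-O2, 0.51, are about the same. The calculation also gives a bond order of 1.28 for C9-C8 at the transition state and a bond order of 1.34 for N3-C6. On how far the forming bonds have come: H8-N3 has made 37% of its change in bond order, and O2-C6 has made 68% of its change in bond order. On the breaking bonds: C8-H8 has made 42% of its change in bond order, and C9-O2 has made 47% of its change in bond order. One pair can be set against each other: at the transition state, O2-C6 is further along than C8-H8. Over all four, the four forming and breaking bonds have made 49% of their change in bond order on average at the transition state, and the calculation gives a synchronicity of 0.87 at the transition state.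

Charges in the ring, for later reference. The calculation puts a charge of 0.21 e on H8 at the transition state, a charge of -0.48 e on C8 and a charge of -0.61 e on N3. On the oxygen side it puts a charge of -0.28 e on O2 and a charge of 0.16 e on C6.

Now the energies. The convention for these notes: energies are given in electronic energy at B3LYP-D3/TZVP in the gas phase, unless something else is named, and a barrier is counted from the separate reactants, each as the data set optimised it on its own. The energies are the RGD1 data set's own, at B3LYP-D3/TZVP; the set assigned the saddle point to this reaction with a trained classifier and reports no path followed from it at a DFT level; bond orders and charges are ours, at B3LYP-D3(BJ)/def2-SVP on the data set's geometries. For the forward direction the calculation gives a barrier of 53.5 kcal/mol in electronic energy at B3LYP-D3/TZVP in the gas phase (above the separate reactants, each as the data set optimised it on its own). For the two sides it gives a reaction energy of -10.8 kcal/mol in electronic energy at B3LYP-D3/TZVP in the gas phase (between the molecules of the two sides, each as the data set optimised it on its own). For the way back it gives a reverse barrier of 64.3 kcal/mol in electronic energy at B3LYP-D3/TZVP in the gas phase (above the separate products, each as the data set optimised it on its own).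

Verdicts, item by item. On the height: the blind forecast of 41.0 kcal/mol for the barrier in electronic energy at B3LYP-D3/TZVP in the gas phase (above the separate reactants, each as the data set optimised it on its own) came out 12.5 kcal/mol too low. On the hydrogen's distance to nitrogen: the blind forecast of 1.30 Å for H8-N3 at the transition state came out 0.17 Å too short. On the ether bond: the forecast of 2.05 Å for C9-O2 came out 0.23 Å too long. On the look of the saddle point: the blind forecast that the transition state would be central holds: the transition state is central.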